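The step is drawn as `C[C:2](=[O:8])[C-:3](C)[N+:4]#[C:9]c1ccc(F)cc1>>C[c:2]1[o:8][c:9](-c2ccc(F)cc2)[n:4][c:3]1C`. On the left, C2 carries a methyl group and the carbonyl oxygen O8, and it is bonded to C3. C3 carries a second methyl group and the formal negative charge. Its other neighbour is N4, which bears the formal positive charge. N4 is triple-bonded to C9, and C9 carries the para-fluorophenyl group. On the right, the same five atoms make up a five-membered ring, and C9-O8 is the one new bond. Both methyl groups and the fluorophenyl group keep their places, and no formal charge remains. C3-C2 gains double-bond character. C9-N4 is drawn triple and C2-O8 double on the left, and both lie in the ring on the right. As drawn, from left to right, this step is a ring closure of a C-acyl nitrile ylide to an oxazole.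

How high is the saddle point between these two structures, and how far does that number differ from level to level? What reaction energy belongs to each level? The saddle point and the minima on both sides were optimised at B3LYP-D3(BJ)/def2-SVP in the gas phase, and every other level here is a single point on those geometries. Here the level is B3LYP-D3(BJ)/def2-SVP in the gas phase, energies are told in electronic energy and a barrier is measured from the reactant at its lowest located minimum, save where something else is named.

The shifts come before the barriers. The first single point changes the basis set alone: going from B3LYP-D3(BJ)/def2-SVP to B3LYP-D3(BJ)/6-31G(d)//B3LYP-D3(BJ)/def2-SVP, in electronic energy in the gas phase, moves the barrier, counted from the reactant at its lowest located minimum, by 0.6 kcal/mol: the two values count as about the same. The second changes the functional alone: going from B3LYP-D3(BJ)/def2-SVP to PBE0-D3(BJ)/def2-SVP//B3LYP-D3(BJ)/def2-SVP, in electronic energy in the gas phase, moves the barrier, counted from the reactant at its lowest located minimum, by 0.4 kcal/mol: the two values count as about the same. The third takes a different functional with the basis set of the first single point: going from B3LYP-D3(BJ)/def2-SVP to M06-2X/6-31G(d)//B3LYP-D3(BJ)/def2-SVP, in electronic energy in the gas phase, moves the barrier, counted from the reactant at its lowest located minimum, by 0.7 kcal/mol: the two values count as about the same. The remaining two single points change functional and basis set at once. For the first of them, going from B3LYP-D3(BJ)/def2-SVP to ωB97M-V/def2-TZVP//B3LYP-D3(BJ)/def2-SVP, in electronic energy in the gas phase, raises the barrier, counted from the reactant at its lowest located minimum, by 1.1 kcal/mol. For the second, going from B3LYP-D3(BJ)/def2-SVP to ωB97X-D/6-311+G(d,p)//B3LYP-D3(BJ)/def2-SVP, in electronic energy in the gas phase, raises the barrier, counted from the reactant at its lowest located minimum, by 1.7 kcal/mol.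

Now the barriers themselves, beginning from the geometry's own level, which gives a 3.2 kcal/mol barrier in electronic energy above the reactant at its lowest located minimum at B3LYP-D3(BJ)/def2-SVP in the gas phase. The single point with the changed basis set yields a 3.8 kcal/mol barrier in electronic energy above the reactant at its lowest located minimum at B3LYP-D3(BJ)/6-31G(d)//B3LYP-D3(BJ)/def2-SVP in the gas phase. The one with the changed functional yields a 2.8 kcal/mol barrier in electronic energy above the reactant at its lowest located minimum at PBE0-D3(BJ)/def2-SVP//B3LYP-D3(BJ)/def2-SVP in the gas phase. The third single point comes out with a 3.9 kcal/mol barrier in electronic energy above the reactant at its lowest located minimum at M06-2X/6-31G(d)//B3LYP-D3(BJ)/def2-SVP in the gas phase. The fourth has a 4.3 kcal/mol barrier in electronic energy above the reactant at its lowest located minimum at ωB97M-V/def2-TZVP//B3LYP-D3(BJ)/def2-SVP in the gas phase. For the fifth, the calculation finds a 4.9 kcal/mol barrier in electronic energy above the reactant at its lowest located minimum at ωB97X-D/6-311+G(d,p)//B3LYP-D3(BJ)/def2-SVP in the gas phase.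

The other end of the path remains, from the reactant to the oxazole, with the levels in the same order. The geometry's own level gives a -43.0 kcal/mol reaction energy in electronic energy between the reactant and the product, each at its lowest located minimum at B3LYP-D3(BJ)/def2-SVP in the gas phase. The first single point yields a -43.8 kcal/mol reaction energy in electronic energy between the reactant and the product, each at its lowest located minimum at B3LYP-D3(BJ)/6-31G(d)//B3LYP-D3(BJ)/def2-SVP in the gas phase. The second yields a -49.6 kcal/mol reaction energy in electronic energy between the reactant and the product, each at its lowest located minimum at PBE0-D3(BJ)/def2-SVP//B3LYP-D3(BJ)/def2-SVP in the gas phase. The third comes out with a -52.3 kcal/mol reaction energy in electronic energy between the reactant and the product, each at its lowest located minimum at M06-2X/6-31G(d)//B3LYP-D3(BJ)/def2-SVP in the gas phase. The fourth has a -50.7 kcal/mol reaction energy in electronic energy between the reactant and the product, each at its lowest located minimum at ωB97M-V/def2-TZVP//B3LYP-D3(BJ)/def2-SVP in the gas phase. The fifth has a -47.3 kcal/mol reaction energy in electronic energy between the reactant and the product, each at its lowest located minimum at ωB97X-D/6-311+G(d,p)//B3LYP-D3(BJ)/def2-SVP in the gas phase.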